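`C[C:9](C[CH2:2][NH:7][OH:3])=[O:1]`

Six atoms carry every change in this step, and at the saddle point they close a ring: C9, O1, H3, O3, N7 and C2. What does the drawn reaction `C[C:9](C[CH2:2][NH:7][OH:3])=[O:1]>>C[C:9]1([OH:1])C[CH2:2]1.[O:3]=[NH:7]` ask of them? The reactant `C[C:9](=[O:1])C[CH2:2][NH:7][OH:3]` holds a ketone at one end of its chain and a hydroxylamine group at the other. C2-C9 forms, and with the methylene carbon between these two atoms the result is the three-membered carbon ring of `C[C:9]1([OH:1])C[CH2:2]1`. C2-N7 breaks, which sets the nitrogen fragment free. H3 changes its partner: O3-H3 breaks and O1-H3 forms. C9-O1 drops to a single bond, and N7-O3 rises to a double bond in `N=O`.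

What has to be known before any barrier for this step can be quoted? The setting must be fixed at the outset: energies are given in electronic energy at B3LYP-D3(BJ)/def2-SVP in the gas phase, unless something else is named, and a barrier is counted from the minimum at the reactant end of the path. The structures of the saddle point and of the minima on both sides were optimised at B3LYP-D3(BJ)/def2-SVP, and each other level is a single point on those structures.

How does the number respond when the level is exchanged and the structures are kept? Take the two other levels in turn. In the calculation, going from B3LYP-D3(BJ)/def2-SVP to M06-2X/def2-TZVP//B3LYP-D3(BJ)/def2-SVP, in electronic energy in the gas phase, raises the barrier, counted from the minimum at the reactant end of the path, by 8.8 kcal/mol. For the next level in line, going from B3LYP-D3(BJ)/def2-SVP to ωB97M-V/def2-TZVP//B3LYP-D3(BJ)/def2-SVP, in electronic energy in the gas phase, raises the barrier, counted from the minimum at the reactant end of the path, by 7.8 kcal/mol.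

And what are the barriers themselves, level by level in that order? The computed answer is that, keeping the structures of the saddle point and of the minima on both sides as B3LYP-D3(BJ)/def2-SVP gave them, the barrier in electronic energy above the minimum at the reactant end of the path in the gas phase is 80.4 kcal/mol at B3LYP-D3(BJ)/def2-SVP, 89.2 kcal/mol at M06-2X/def2-TZVP and 88.2 kcal/mol at ωB97M-V/def2-TZVP.

What does the step cost or return between its two ends? The geometry's own level yields a reaction energy in electronic energy between the minima at the two ends of the path at B3LYP-D3(BJ)/def2-SVP in the gas phase that comes to 46.2 kcal/mol. The single points that come next give a reaction energy in electronic energy between the minima at the two ends of the path at M06-2X/def2-TZVP//B3LYP-D3(BJ)/def2-SVP in the gas phase that comes to 44.5 kcal/mol. The remaining level supplies a reaction energy in electronic energy between the minima at the two ends of the path at ωB97M-V/def2-TZVP//B3LYP-D3(BJ)/def2-SVP in the gas phase that comes to 44.7 kcal/mol.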